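The bonds at issue in `C/[N:6]=[C:4](\c1ccccc1Cl)[O:8][c:2]1ccccc1>>C[N:6]([C:4](c1ccccc1Cl)=[O:8])[c:2]1ccccc1` are C2-N6, which forms, and C2-O8, which breaks. C2 is a carbon of the phenyl ring, and in the reactant it is bonded to O8, which in turn is bonded to C4. N6 carries a methyl group and is double-bonded to C4, and C4 also bears the chlorinated benzene ring. The phenyl group therefore passes from one neighbour of C4 to another, from oxygen to nitrogen. Nothing enters and nothing leaves: both sides hold the same atoms.

Counting neighbours makes the change plain. O8 has two in the reactant, C2 and C4, and one in the product, C4. N6 has two in the reactant, the methyl carbon and C4, and three in the product, where C2 has joined them. C2 stays in its six-membered ring and exchanges one neighbour for another. C4-N6 drops to a single bond. O8-C4 rises to a double bond, and O8 ends as a carbonyl oxygen on C4.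

As drawn, from left to right, this step is a Chapman rearrangement.

The saddle point between these structures and the minima on both sides were optimised at B3LYP-D3(BJ)/def2-SVP. The levels B3LYP-D3(BJ)/def2-TZVP and M06-2X/6-31G(d) enter as single points on those geometries. How high does the saddle point stand above the reactant, and how far does that number differ from one level to the next? And what separates the two sides of the arrow? Unless something else is named, an energy here is an electronic energy at B3LYP-D3(BJ)/def2-SVP in the gas phase, and a barrier is counted from the reactant at its lowest located minimum.

Take the change of basis set on its own. Going from B3LYP-D3(BJ)/def2-SVP to B3LYP-D3(BJ)/def2-TZVP//B3LYP-D3(BJ)/def2-SVP, in electronic energy in the gas phase, moves the barrier, counted from the reactant at its lowest located minimum, by 0.1 kcal/mol, which counts as about the same.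

Now comes a different functional, with a different basis set as well. Going from B3LYP-D3(BJ)/def2-SVP to M06-2X/6-31G(d)//B3LYP-D3(BJ)/def2-SVP, in electronic energy in the gas phase, raises the barrier, counted from the reactant at its lowest located minimum, by 4.0 kcal/mol.

With the shifts stated, the barriers themselves can stand in the same order of levels. On the geometries optimised at B3LYP-D3(BJ)/def2-SVP, the saddle point's and those of the minima on both sides, the barrier in electronic energy above the reactant at its lowest located minimum in the gas phase comes to 40.9 kcal/mol at B3LYP-D3(BJ)/def2-SVP, 41.0 kcal/mol at B3LYP-D3(BJ)/def2-TZVP and 44.8 kcal/mol at M06-2X/6-31G(d). These numbers describe this one saddle point and nothing beyond it.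

Now the two ends of the path. For the step as drawn, the calculation finds a -22.1 kcal/mol reaction energy in electronic energy between the separate, relaxed molecules of the two sides at B3LYP-D3(BJ)/def2-SVP in the gas phase. The next level gives a -20.5 kcal/mol reaction energy in electronic energy between the separate, relaxed molecules of the two sides at B3LYP-D3(BJ)/def2-TZVP//B3LYP-D3(BJ)/def2-SVP in the gas phase. The third level yields a -18.5 kcal/mol reaction energy in electronic energy between the separate, relaxed molecules of the two sides at M06-2X/6-31G(d)//B3LYP-D3(BJ)/def2-SVP in the gas phase.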